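The forecaster thought of a nucleophile and an electrophile held close together in one molecule. The reaction is drawn like this: `CO[B-:4](OC)([c:7]1ccccc1Cl)[N:2](C)[Cl:8]>>CO[B:4](OC)[N:2](C)[c:7]1ccccc1Cl.[Cl-:8]`.

The step drawn here, read from left to right, is a shift of carbon from boron to nitrogen with loss of chloride.

What stands in the drawing? Boron B4 carries the formal negative charge and four groups: two methoxy groups, the aryl carbon C7 and the nitrogen N2. The ring attached through C7 has a chlorine on the carbon next to C7. Besides boron, N2 carries a methyl group and the chlorine Cl8. Three bonds are at stake: C7-N2 forms, C7-B4 breaks and N2-Cl8 breaks. The right side shows a neutral boron with two methoxy groups and N2, the ring now on N2, and a free chloride.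

How high should the barrier be? The forecaster judged C7 to be an internal nucleophile attacking N2 from behind. It reasoned that chloride would be an excellent leaving group. The surrounding continuum should solvate the departing anion. The two methoxy groups should make the push from boron moderate, and they should also lower the cost of breaking the bond to carbon. An aryl ring should migrate well. The forecaster argued that the ortho chlorine would slow the migration slightly and that it would decide nothing. From these points the forecaster inferred a value for the barrier.

What should the transition state look like? The forecaster reasoned that so willing a leaving group would bring the transition state before much reorganization of the bonds. C7-B4 should be only somewhat lengthened at that point. N2-Cl8 should be stretched by then. The transition state was thought to be early.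

Now to the computed path, and to the bond that boron gives up. The optimised structures run from C7-B4 at 1.67 Å at the reactant end of the path to C7-B4 at 1.78 Å at the transition state. The forecast of 1.88 Å for C7-B4 was 0.10 Å too long, which counts as a hit.

The bond to the leaving chlorine comes next. Here the path runs from N2-Cl8 at 1.82 Å at the reactant end of the path to N2-Cl8 at 2.39 Å at the transition state. For this distance, the forecast of 2.15 Å for N2-Cl8 was 0.24 Å too short.

What of the bond that forms? The saddle point has C7-N2 at 2.21 Å, and the path ends with C7-N2 at 1.42 Å at the product end of the path.

Lengths give one view of the saddle point, and electron sharing gives another. Here the bond orders are of Wiberg's kind, in the IAO basis and the charges are IAO charges, at B3LYP-D3(BJ)/ma-def2-SVP (with p functions on hydrogen). The calculation assigns a bond order of 0.26 for C7-N2 at the transition state, a bond order of 0.59 for C7-B4 and a bond order of 0.40 for N2-Cl8. The bond order of N2-Cl8 at the transition state, 0.40, is smaller than that of C7-B4, 0.59.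

How far has each bond come? C7-N2 has covered 24% of the way to its product bond order at the transition state; C7-B4 has covered 28% of the way to its product bond order; N2-Cl8 has covered 56% of the way to its product bond order. On average the three forming and breaking bonds stand at 36% of their change in bond order. The blind forecast that the transition state would be early holds: the transition state is early.

How do the changes stand relative to one another? At the transition state, C7-N2 is less advanced than N2-Cl8, and at the transition state, C7-B4 is less advanced than N2-Cl8. Along the path C7-N2 lags behind N2-Cl8, and along the path the bonds change in one stage.

Where does the charge go on the way to the saddle point? The departing chlorine has -0.12 e on Cl8 at the reactant end of the path and then -0.62 e on Cl8 at the transition state. The nitrogen has -0.35 e on N2 at the reactant end of the path and then -0.22 e on N2 at the transition state. The ring carbon has -0.12 e on C7 at the reactant end of the path and then -0.08 e on C7 at the transition state. The boron has 0.37 e on B4 at the reactant end of the path and then 0.41 e on B4 at the transition state.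

Only the energies remain. Here the level is ωB97M-V/def2-TZVP//B3LYP-D3(BJ)/ma-def2-SVP (with p functions on hydrogen) in a conductor-like polarizable continuum model of tetrahydrofuran, energies are told in electronic energy and a barrier is measured from the reactant at its lowest located minimum, save where something else is named; the geometries were optimised in that medium too.

What separates the two sides of the drawing? Between them stands a reaction energy of -60.6 kcal/mol between the separate, relaxed molecules of the two sides, in electronic energy at ωB97M-V/def2-TZVP//B3LYP-D3(BJ)/ma-def2-SVP (with p functions on hydrogen) in a conductor-like polarizable continuum model of tetrahydrofuran.

What does the surrounding medium do to the climb? The barrier, counted from the reactant at its lowest located minimum, falls by 5.2 kcal/mol on the way from the gas phase into a conductor-like polarizable continuum model of tetrahydrofuran, at B3LYP-D3(BJ)/ma-def2-SVP (with p functions on hydrogen), both on the geometries optimised in a conductor-like polarizable continuum model of tetrahydrofuran, in electronic energy. The barrier, counted from the reactant at its lowest located minimum, falls by 6.3 kcal/mol on the way from the gas phase into a conductor-like polarizable continuum model of water, at B3LYP-D3(BJ)/ma-def2-SVP (with p functions on hydrogen), both on the geometries optimised in a conductor-like polarizable continuum model of tetrahydrofuran, in electronic energy.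

And how high is the climb from one functional to the next? Keeping the structures of the saddle point and of the minima on both sides as B3LYP-D3(BJ)/ma-def2-SVP (with p functions on hydrogen) gave them, the barrier in electronic energy above the reactant at its lowest located minimum in a conductor-like polarizable continuum model of tetrahydrofuran is 14.7 kcal/mol at B3LYP-D3(BJ)/ma-def2-SVP (with p functions on hydrogen), 17.1 kcal/mol at B3LYP-D3(BJ)/def2-TZVP, 21.2 kcal/mol at PBE0-D3(BJ)/def2-TZVP, 23.6 kcal/mol at ωB97X-D/def2-TZVP and 25.1 kcal/mol at ωB97M-V/def2-TZVP. The blind forecast of 13.0 kcal/mol for the barrier in electronic energy above the reactant at its lowest located minimum at ωB97M-V/def2-TZVP//B3LYP-D3(BJ)/ma-def2-SVP (with p functions on hydrogen) in a conductor-like polarizable continuum model of tetrahydrofuran was 12.1 kcal/mol too low.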